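How high is the barrier of this step, and does it have one single value?

Start with the step as drawn: `C[S@:7](=O)c1ncco1.C[C:6](=[O:2])[O:3][OH:4]>>C[S@:7](=O)(c1ncco1)=[O:4].C[C:6]([OH:2])=[O:3]`. S7 bears a methyl group, an oxygen and a ring carbon. The ring on the sulfur has five atoms: three carbons, a nitrogen and an oxygen. In the other molecule, O4 sits between O3 and H4, and O3 is joined to C6, which bears a methyl group and the doubly bonded O2.

Which bonds must change? S7-O4 forms, H4-O2 forms, O4-H4 breaks and O4-O3 breaks. C6-O2 drops to a single bond and O3-C6 rises to a double bond.

As drawn, from left to right, this step is an oxidation of a sulfoxide to a sulfone by a peracid.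

The barrier is computed for the neutral sulfoxide and the neutral peracid in the gas phase, so it gives no rate, and this step alone does not show how a sulfoxide compares with its sulfide.

So what does "the barrier" mean here? How high does the saddle point stand above the two molecules? Where does that value go when the kind of energy, the level of theory or the medium is exchanged?

Energies are given in electronic energy at ωB97M-V/def2-TZVP//B3LYP-D3(BJ)/def2-SVP in the gas phase and a barrier is counted from the separated molecules, unless something else is named. For this saddle point, the calculation gives a 21.7 kcal/mol barrier at ωB97M-V/def2-TZVP//B3LYP-D3(BJ)/def2-SVP in the gas phase, in electronic energy, above the separated molecules.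

Now go through the kinds of energy in turn. Zero-point energy is the vibrational energy that a molecule keeps even in its lowest vibrational state. With that term, the step shows a 21.4 kcal/mol barrier at ωB97M-V/def2-TZVP//B3LYP-D3(BJ)/def2-SVP in the gas phase, in electronic energy with zero-point energy, above the separated molecules. Enthalpy brings a 21.4 kcal/mol barrier at ωB97M-V/def2-TZVP//B3LYP-D3(BJ)/def2-SVP in the gas phase, in enthalpy, above the separated molecules. Free energy is the next kind, and here the step has a 32.2 kcal/mol barrier at ωB97M-V/def2-TZVP//B3LYP-D3(BJ)/def2-SVP in the gas phase, in free energy (harmonic, 1 atm), above the separated molecules. A different treatment of the low modes yields a 33.9 kcal/mol barrier at ωB97M-V/def2-TZVP//B3LYP-D3(BJ)/def2-SVP in the gas phase, in free energy (low modes after Grimme, 1 atm), above the separated molecules. The standard state is the remaining choice: the harmonic treatment has a 30.3 kcal/mol barrier at ωB97M-V/def2-TZVP//B3LYP-D3(BJ)/def2-SVP in the gas phase, in free energy (harmonic, 1 M), above the separated molecules, and the other treatment has a 32.0 kcal/mol barrier at ωB97M-V/def2-TZVP//B3LYP-D3(BJ)/def2-SVP in the gas phase, in free energy (low modes after Grimme, 1 M), above the separated molecules.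

Now keep the geometries and take other levels of theory. On the geometries optimised at B3LYP-D3(BJ)/def2-SVP, the saddle point's and those of the minima on both sides, the barrier in electronic energy above the separated molecules in the gas phase comes to 10.1 kcal/mol at B3LYP-D3(BJ)/def2-SVP, 13.1 kcal/mol at B3LYP/6-31G(d), 24.6 kcal/mol at M06-2X/6-311+G(d,p) and 21.7 kcal/mol at ωB97M-V/def2-TZVP. Read as a shift, with B3LYP-D3(BJ)/def2-SVP as the reference, B3LYP/6-31G(d)//B3LYP-D3(BJ)/def2-SVP gives a barrier, counted from the separated molecules, that is 3.0 kcal/mol higher, in electronic energy in the gas phase. Likewise, with B3LYP-D3(BJ)/def2-SVP as the reference, M06-2X/6-311+G(d,p)//B3LYP-D3(BJ)/def2-SVP gives a barrier, counted from the separated molecules, that is 14.5 kcal/mol higher, in electronic energy in the gas phase.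

The medium comes at the end, with three continuum models on hand. For the first, the barrier, counted from the separated molecules, moves by 0.8 kcal/mol on the way from the gas phase into a conductor-like polarizable continuum model of acetonitrile, at B3LYP-D3(BJ)/def2-SVP, in electronic energy: the two values count as about the same. For the second, the barrier, counted from the separated molecules, rises by 1.6 kcal/mol on the way from the gas phase into the SMD (solvation model based on density) continuum model of acetonitrile, at B3LYP-D3(BJ)/def2-SVP, in electronic energy. For the third, the barrier, counted from the separated molecules, moves by 0.4 kcal/mol on the way from the gas phase into a conductor-like polarizable continuum model of toluene, at B3LYP-D3(BJ)/def2-SVP, in electronic energy: the two values count as about the same.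

And where does the step lead? The path shows a -62.5 kcal/mol reaction energy at B3LYP-D3(BJ)/def2-SVP in the gas phase, in electronic energy, between the minima at the two ends of the path. The step has a -76.2 kcal/mol reaction energy at ωB97M-V/def2-TZVP//B3LYP-D3(BJ)/def2-SVP in the gas phase, in electronic energy, between the minima at the two ends of the path.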